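The ring in which the bonds change holds six atoms at the saddle point of `Cl[C:8]1=[CH:5]C[CH:1]=[CH:2]1.FC(F)C[CH:4]=[O:6]>>FC(F)C[C@H:4]1[C@@H:5]2C[C@@H:1]([CH:2]=[C:8]2Cl)[O:6]1`: C1, C2, C8, C5, C4 and O6. As drawn, from left to right, this step is a hetero-Diels-Alder reaction of a diene with a heterodienophile. In the drawn structures, the chlorine stands on C8, and C5 and C1 are the two ends of the diene. The aldehyde carbon C4 and its oxygen O6 are the reacting atoms of the other molecule. C5-C4 forms and C1-O6 forms. C8-C2 rises to a double bond, C5-C8 drops to a single bond, C2-C1 drops to a single bond and C4-O6 drops to a single bond. The saddle point is endo.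

What has to be known before any number is trusted? One thing is where the structures come from: the saddle point and the minima on both sides were optimised at B3LYP-D3(BJ)/def2-SVP, and every other level here is a single point on those geometries. The open questions are these: how high is the barrier at that level, what reaction energy stands beside it, and how far does each number differ at the other levels?

What follows is electronic energy at B3LYP-D3(BJ)/def2-SVP in the gas phase, with each barrier counted from the separated molecules, wherever nothing else is named. The calculation arrives at a barrier of 13.1 kcal/mol at B3LYP-D3(BJ)/def2-SVP in the gas phase, in electronic energy, above the separated molecules. The balance of the step is a reaction energy of -13.7 kcal/mol at B3LYP-D3(BJ)/def2-SVP in the gas phase, in electronic energy, between the separate, relaxed molecules of the two sides.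

A sceptic now asks what another level makes of the same structures. What does ωB97X-D/def2-SVP, with the basis set of the optimisation, give? On those geometries the calculation yields a barrier of 16.2 kcal/mol at ωB97X-D/def2-SVP//B3LYP-D3(BJ)/def2-SVP in the gas phase, in electronic energy, above the separated molecules. Its balance for the step is a reaction energy of -18.0 kcal/mol at ωB97X-D/def2-SVP//B3LYP-D3(BJ)/def2-SVP in the gas phase, in electronic energy, between the separate, relaxed molecules of the two sides. From B3LYP-D3(BJ)/def2-SVP to ωB97X-D/def2-SVP//B3LYP-D3(BJ)/def2-SVP the barrier, counted from the separated molecules, rises by 3.1 kcal/mol; both barriers are in electronic energy in the gas phase.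

What does ωB97X-D/def2-TZVP, the same functional with another basis set, give? The same geometries lead to a barrier of 19.3 kcal/mol at ωB97X-D/def2-TZVP//B3LYP-D3(BJ)/def2-SVP in the gas phase, in electronic energy, above the separated molecules. For the two sides of the step it has a reaction energy of -12.2 kcal/mol at ωB97X-D/def2-TZVP//B3LYP-D3(BJ)/def2-SVP in the gas phase, in electronic energy, between the separate, relaxed molecules of the two sides. From B3LYP-D3(BJ)/def2-SVP to ωB97X-D/def2-TZVP//B3LYP-D3(BJ)/def2-SVP the barrier, counted from the separated molecules, rises by 6.2 kcal/mol; both barriers are in electronic energy in the gas phase.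

Two further levels remain. What of PBE0-D3(BJ)/def2-SVP? There the calculation has a barrier of 10.3 kcal/mol at PBE0-D3(BJ)/def2-SVP//B3LYP-D3(BJ)/def2-SVP in the gas phase, in electronic energy, above the separated molecules. The balance of the step is a reaction energy of -22.0 kcal/mol at PBE0-D3(BJ)/def2-SVP//B3LYP-D3(BJ)/def2-SVP in the gas phase, in electronic energy, between the separate, relaxed molecules of the two sides. From B3LYP-D3(BJ)/def2-SVP to PBE0-D3(BJ)/def2-SVP//B3LYP-D3(BJ)/def2-SVP the barrier, counted from the separated molecules, falls by 2.8 kcal/mol; both barriers are in electronic energy in the gas phase.

And M06-2X/def2-TZVP? The saddle point stands at a barrier of 17.8 kcal/mol at M06-2X/def2-TZVP//B3LYP-D3(BJ)/def2-SVP in the gas phase, in electronic energy, above the separated molecules. For the two sides it has a reaction energy of -14.3 kcal/mol at M06-2X/def2-TZVP//B3LYP-D3(BJ)/def2-SVP in the gas phase, in electronic energy, between the separate, relaxed molecules of the two sides. From B3LYP-D3(BJ)/def2-SVP to M06-2X/def2-TZVP//B3LYP-D3(BJ)/def2-SVP the barrier, counted from the separated molecules, rises by 4.7 kcal/mol; both barriers are in electronic energy in the gas phase.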